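Bonds to make and break in `[CH:4]#[N+:6][CH2-:9].C[C:2]#[C:1]c1ccccc1F>>C[C:2]1=[C:1](c2ccccc2F)[CH:4]=[N:6][CH2:9]1`: C4-C1 and C9-C2 are the two new ones on the product side, and no bond is gone outright. As drawn, from left to right, this step is a 1,3-dipolar cycloaddition of a nitrile ylide to an alkyne. The ylide is a chain of three atoms. C4 carries one hydrogen and is triple-bonded to N6, and N6 is singly bonded to C9, a methylene end. As drawn, N6 has a formal plus charge and C9 a formal minus charge. The other partner is an internal alkyne: C2 carries a methyl group, and C1 carries a phenyl ring with fluorine on the ring carbon next to the one attached to C1. At the reacting atoms, then, C4 and C9 bring hydrogens only, while C1 and C2 each bring a carbon substituent. The pairing as drawn pits C4 against the aryl-bearing C1 and C9 against the methyl-bearing C2. The product is one neutral molecule with a five-membered ring of C1, C2, C9, N6 and C4, and nitrogen is the only ring atom that is not carbon. The C1-C2 triple bond of the alkyne is a double bond there, with the methyl group and the fluorophenyl group on its two ends. The carbon-nitrogen triple bond of the ylide is a carbon-nitrogen double bond in the ring. One set of geometries, optimised at B3LYP-D3(BJ)/def2-SVP, serves both levels; a reaction energy is the difference between the separate, relaxed molecules of the two sides; the comparison is of electronic energies in the gas phase. From B3LYP-D3(BJ)/def2-SVP to B3LYP-D3(BJ)/def2-TZVP this step's reaction energy goes from -89.9 kcal/mol to -84.4 kcal/mol, a shift of +5.5 kcal/mol. Among the 296 steps counted for this class, the shift has a median of +5.6 kcal/mol, eight of ten from +5.1 kcal/mol to +6.4 kcal/mol; among those counted, this step lies inside that span. With a further step of this class in hand, the estimate of the reaction energy at B3LYP-D3(BJ)/def2-TZVP is the value at B3LYP-D3(BJ)/def2-SVP plus 5.6 kcal/mol, usually to within 0.8 kcal/mol, that span's farthest reach from its median; such a margin covers the move from one level to the other and says nothing of the error left at the second. For this step the rule yields -89.9 kcal/mol plus 5.6 kcal/mol, that is -84.3 kcal/mol, against -84.4 kcal/mol at B3LYP-D3(BJ)/def2-TZVP; the two values lie 0.1 kcal/mol apart, inside the margin.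

How often such an estimate holds was counted on some computed cases of the class; for further cases it may hold less often.

B3LYP-D3(BJ)/def2-TZVP puts this step's reaction energy too high: on the same geometries ωB97M-V/def2-TZVP gives -93.9 kcal/mol.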